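In `CC(=O)O/[CH:9]=[CH:1]/[CH2:5][N:7]=[N+:6]=[N-:4]>>CC(=O)O[C@H:9]([CH:1]=[CH2:5])[N:4]=[N+:6]=[N-:7]` an acetoxy group and one hydrogen sit on C9, the alkene carbon at one end of the three-carbon chain, and the azide group sits on the methylene carbon C5 at the other end, attached through N7. The step drawn here, read from left to right, is a [3,3]-sigmatropic shift of an allylic azide (Winstein rearrangement). The reactant `CC(=O)O/[CH:9]=[CH:1]/[CH2:5][N:7]=[N+:6]=[N-:4]` holds its alkene between C9 and C1, and C1 bears one hydrogen and links that alkene to C5. Its azide chain runs from N7 through N6 to the terminal nitrogen N4, which bears no carbon. One bond forms and one breaks: N4-C9 forms, and N7-C5 breaks. Along the three carbons, C1-C9 drops to a single bond and C5-C1 rises to a double bond. The product `[CH2:5]=[CH:1][C@H:9]([N:4]=[N+:6]=[N-:7])OC(C)=O` has a new terminal vinyl group made of C1 and C5, and C9 is a stereocentre bearing hydrogen, the acetoxy group, that vinyl group and the azide, now attached through N4 with N7 at its free end.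

One level throughout, B3LYP-D3(BJ)/def2-SVP, gas phase, geometries and harmonic frequencies included; in this class one molecule passes through the saddle point; each barrier is taken from the reactant at its lowest located minimum. No vibration is ever at rest; what all of them keep at absolute zero is the zero-point energy, and its change enters the barrier. -1.3 kcal/mol: that is the correction of this step, whose barrier is 23.8 kcal/mol in electronic energy and 22.5 kcal/mol with zero-point energy. Among 71 steps of this class the correction runs from -1.6 kcal/mol to -1.1 kcal/mol in four cases of five, with -1.4 kcal/mol as its median; the step told here lies inside that range. An estimate for a further step of the class: its electronic barrier with 1.4 kcal/mol taken off, give or take 0.3 kcal/mol; at least four counted steps in five bear that out. On this step the rule predicts 22.4 kcal/mol, the calculation finds 22.5 kcal/mol, 0.1 kcal/mol away, inside the margin.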